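In `Clc1ccc(-[c:2]2nc[cH:5][n:8][n:3]2)cc1.CCO[C:6]#[CH:9]>>CCO[c:6]1[c:2](-c2ccc(Cl)cc2)nc[cH:5][cH:9]1.[N:8]#[N:3]`, a para-chlorophenyl group sits on C2 and an ethoxy group on C6, while C5 and C9 each bear a hydrogen atom. As drawn, from left to right, this step is a Diels-Alder reaction of a triazine or pyridazine with an alkyne in which dinitrogen leaves in the same kinetic step. From the saddle point the path followed at this level leads down to the aromatic ring and dinitrogen and passes the bicyclic adduct's geometry without stopping at a minimum. The chlorophenyl-substituted molecule is a triazine, a six-membered ring of three nitrogen atoms and three carbon atoms. C2 is bonded to N3 and to an unlabelled ring nitrogen, which is linked through an unlabelled ring carbon to C5. N3 is bonded to N8, and N8 to C5. Two ring atoms lie between C2 and C5 on either path round the ring. The second molecule is ethoxyacetylene, an alkyne with a carbon-carbon triple bond between C6 and C9, and its oxygen atom is bonded directly to C6. Two bonds form, C2-C6 and C5-C9, and each joins a carbon of the triazine to a carbon of the alkyne. Two bonds break, C2-N3 and N8-C5, and N3 and N8 leave as dinitrogen, `N#N`. The remaining atoms make up `CCO[c:6]1[cH:9][cH:5]cn[c:2]1-c1ccc(Cl)cc1`, a pyridine whose ring holds C2, C5, C6, C9, the unlabelled nitrogen and the unlabelled carbon. In that ring, the aryl group on C2 and the ethoxy group on C6 stand on adjacent carbons. As its zero a barrier has the separated molecules; the barriers told here are electronic energies, all at B3LYP-D3(BJ)/def2-SVP; every structure stays as optimised in the gas phase; a solvent model changes the energy alone. This step's barrier stands at 18.6 kcal/mol in a conductor-like polarizable continuum model of acetonitrile and at 19.1 kcal/mol in the SMD (solvation model based on density) continuum model of acetonitrile: the change of model shifts the barrier by +0.5 kcal/mol. Looking at all 208 counted steps of this class, a median shift of +0.9 kcal/mol is found, and a span of +0.4 kcal/mol to +1.4 kcal/mol for eight of ten; this step, itself counted, lies within that span. For a further step that belongs to this class, to get the barrier in the SMD model of acetonitrile, add 0.9 kcal/mol to the one in the conductor-like model of acetonitrile; the margin that goes with the estimate is 0.5 kcal/mol (so far does the span reach from its median); such a margin leaves each model's own error aside; the margin of this class is larger than half of its median shift (0.5 kcal/mol against 0.9 kcal/mol): in eight of ten counted steps the barrier shifts the same way, by +0.4 kcal/mol at one end and +1.4 kcal/mol at the other. This step's barrier by the rule is 18.6 kcal/mol plus 0.9 kcal/mol, which is 19.5 kcal/mol, beside 19.1 kcal/mol computed in the SMD model of acetonitrile; the gap, 0.4 kcal/mol, lies inside the margin; with nothing added the gap would be 0.5 kcal/mol.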